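How high is the barrier for handing a fluorophenyl group from a borate to a cationic palladium centre? The step can be read from its drawing: `[Pd+:6]([c:4]1c(nn(c1C(=O)NCc1cccnc1)C)CC)(<-[OH:1][B-:2](O)(O)[c:5]1ccc(cc1)F)<-[P:3](c1ccccc1)(c1ccccc1)c1ccccc1>>[Pd:6]([c:5]1ccc(cc1)F)(<-[P:3](c1ccccc1)(c1ccccc1)c1ccccc1)(<-[OH:1][B:2](O)O)[c:4]1c(C(=O)NCc2cnccc2)n(C)nc1CC`. The drawing shows a transmetalation from boron to palladium. Pd6 carries triphenylphosphine through P3, alongside the pyrazole ring bonded through C4 and the hydroxyl oxygen O1 of the borate. B2 bears a formal negative charge and carries O1, two further hydroxyl groups and the fluorophenyl ring through C5, while the pyrazole ring also bears a methyl group, an ethyl group and an amide arm ending in a pyridine ring. C5 already touches Pd6 at the start, though the drawing shows no bond between the two. Coordinates and energies were taken from OrbMol v2, which is a neural network potential.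

The forecaster took Pd6 for a cationic, square-planar centre in which the ring of Pd6, O1, B2 and C5 was already preorganized, with C5 leaning into the site opposite P3. It reasoned that no ligand had to leave and no site had to open, so the step amounted to a slide of the electron pair of C5 from boron to palladium. Tetrahedral boron struck it as a strong carbon donor and the cationic metal as a good acceptor, which pointed to a low barrier, kept from vanishing by the strain of the ring and by the placement of C5 opposite the firmly held phosphine. It placed the saddle point early to central, with the new bond to palladium still stretched and boron beginning to flatten. It pictured the end as a neutral diaryl palladium holding boric acid weakly through O1, with the charge separation gone and a strong bond from metal to aryl replacing the bond from carbon to boron. The loss of the stronger donation from oxygen and the two aryl groups sitting cis on the metal counted against this gain, yet it still committed to a clearly exothermic step.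

Gas-phase electronic energy is meant, counted from the first minimum, unless said otherwise. The calculation yields a 12.9 kcal/mol barrier in electronic energy, alongside a free energy barrier of 12.5 kcal/mol at 298 K (Grimme's treatment of low modes). A single starting conformer stands behind the barrier. On the barrier in electronic energy the forecaster offered 9.0 kcal/mol, which is 3.9 kcal/mol too low. The step ends 6.3 kcal/mol below its start in electronic energy, and the free energy of the step at 298 K comes to -7.5 kcal/mol. The guess for end minus start in electronic energy, -16.0 kcal/mol, lay 9.7 kcal/mol too low. The end minimum sits behind a return barrier of 19.2 kcal/mol in electronic energy. The potential was fitted to ωB97M-V/def2-TZVPD.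

At the finish Pd6 holds both aryl rings, the phosphine and neutral boric acid through O1. The bond Pd6-C5 is completed, and C5-B2 is lost. Pd6-C5 is 2.30 Å at the outset, 2.15 Å at the top and 2.03 Å at the finish. On the forming bond at the saddle point the forecaster gave 2.22 Å, which is 0.07 Å too long. At the outset C5-B2 is 1.66 Å, at the top 2.01 Å. The guess for the breaking bond at the saddle point, 1.85 Å, came out 0.16 Å too short. B2-O1 reads 1.48 Å at the top, against 1.54 Å at the outset and 1.39 Å at the finish, and at the outset Pd6-O1 is 2.11 Å, at the top 2.14 Å. Pd6-C4 stays at 1.97 Å throughout. At the top C5 stands opposite P3, and O1 opposite C4. At the outset the angle C4-Pd6-O1 is 173°, at the top 171°, at the finish 176°, and the angle C4-Pd6-C5 passes from 105° at the outset to 91° at the top and to 85° at the finish. No further arrangement of the groups round palladium was computed.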